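The groups at the reacting atoms can be read straight from the drawn reaction, `[H]/N=[C:7](/[N:3]=[CH:8]/C(=C)O)[O:4]C>>C=C(O)[CH:8]([N:3]=[C:7]=N)[O:4]C`. C7 carries three heteroatoms: the oxygen O4 of a methoxy group, the nitrogen N3, and a terminal imine nitrogen that bears one hydrogen. N3 links C7 to C8 and is doubly bonded to C8. C8 carries one hydrogen and, as its remaining neighbour, the enol carbon, which holds a hydroxyl group and a terminal methylene. The reactant is an open chain, and O4 is bonded to C7 and to its methyl carbon. By its class are meant the steps of two public data sets, computed anew, that share its pattern of bonds formed, broken and changed in order between the same elements.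

In this step one bond forms and one breaks. C8-O4 forms and C7-O4 breaks, so the methoxy group passes from C7 to C8, with its methyl group still on O4. C8-N3 drops to a single bond, and C7-N3 rises to a double bond. At the saddle point the reacting atoms C7, N3, C8 and O4 form a ring of four atoms. Reactant and product are isomers, and the enol unit and the hydrogen on the terminal nitrogen stand unchanged on both sides. The product is an open chain as well. New in it are a carbodiimide unit, in which C7 bears two double bonds, one to N3 and one to the terminal nitrogen, and a C8 with four different groups: hydrogen, the methoxy group, N3 and the enol carbon.

Both barriers are electronic energies in the gas phase, counted from the minimum at the reactant end of the path, on geometries from B3LYP-D3(BJ)/def2-SVP. Between B3LYP/def2-SVP and B3LYP-D3(BJ)/def2-SVP this step's barrier moves by -1.4 kcal/mol: from 54.5 kcal/mol to 53.1 kcal/mol. Among the 72 steps of its class computed alike the median move is -0.7 kcal/mol; between -1.3 kcal/mol and -0.2 kcal/mol lie eight of ten: this step lies under the lower end of that span. Add the class's median to a barrier at B3LYP/def2-SVP: in eight of ten or more of these steps the sum lay within 0.6 kcal/mol of the barrier at B3LYP-D3(BJ)/def2-SVP; on a next step of the class allow for as much. This step's own sum, 53.8 kcal/mol, misses its barrier at B3LYP-D3(BJ)/def2-SVP by 0.7 kcal/mol: more than the allowance; taken as it is, the barrier at B3LYP/def2-SVP misses that at B3LYP-D3(BJ)/def2-SVP by 1.4 kcal/mol; this step is one of the 72 steps counted.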